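What can be said before any calculation? Start with the drawing. In `C[C:3]#[N+:8][CH2-:4]` a methyl group sits on C3, N8 stands next to it, and C4 is a methylene end carrying nothing but hydrogen. In `N#CC[CH:7]=[CH2:6]` the double bond joins C6, an unsubstituted terminal methylene, to C7, which carries a methylene bearing the cyano group. The substituted ends, then, are C3 and C7; the unsubstituted ends are C4 and C6.

What has to be known next is which end meets which. Two pairings are possible. One is the substituted carbon at unsubstituted carbon path, `C[C:3]#[N+:8][CH2-:4].N#CC[CH:7]=[CH2:6]>>C[C:3]1=[N:8][CH2:4][C@H:7](CC#N)[CH2:6]1`, where C3-C6 forms and C4-C7 forms. The other is the substituted carbon at substituted carbon path, `C[C:3]#[N+:8][CH2-:4].N#CC[CH:7]=[CH2:6]>>C[C:3]1=[N:8][CH2:4][CH2:6][C@@H:7]1CC#N`, where C3-C7 forms and C4-C6 forms. In each, C6-C7 drops to a single bond. Each product is a five-membered ring with one carbon-nitrogen double bond. In the second product the branch stands on the ring carbon beside the methyl-bearing one; in the first, a ring methylene lies between them.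

Which pairing should come with the lower barrier? The forecaster reasoned that C3 would be the most nucleophilic of the two ends. It reasoned that C3 would bond to C6, the terminal end of the double bond, and that C4 would then close onto C7. The forecaster thought that the cyano group would polarise the double bond only weakly. It reasoned that the rival pairing would bring the methyl group and the branch on C7 too close at the forming C3-C7 bond. It also judged that the rival pairing would match C4 poorly with C6. The forecaster expected that the substituted carbon at unsubstituted carbon path would have the lower barrier.

Unless something else is named, barriers are counted from the separated molecules and given in electronic energy, in the gas phase, at ωB97M-V/def2-TZVP//B3LYP-D3(BJ)/def2-SVP. The blind forecast that the substituted carbon at unsubstituted carbon path would have the lower barrier does not hold: the barrier in electronic energy above the separated molecules at ωB97M-V/def2-TZVP//B3LYP-D3(BJ)/def2-SVP in the gas phase on the substituted carbon at substituted carbon path, 3.2 kcal/mol, and that on the substituted carbon at unsubstituted carbon path, 3.8 kcal/mol, are about the same.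

How wide is that gap? The barrier in electronic energy above the separated molecules at ωB97M-V/def2-TZVP//B3LYP-D3(BJ)/def2-SVP in the gas phase of the substituted carbon at unsubstituted carbon path and that of the substituted carbon at substituted carbon path lie 0.6 kcal/mol apart, which counts as about the same. The substituted carbon at substituted carbon path and the substituted carbon at unsubstituted carbon path lie too close to name a winner.

What remains to be known is what the two saddle points look like. Distances between the reacting ends come next. Are the two new bonds of equal length where C3 meets C6? C3-C6 at the transition state of the substituted carbon at unsubstituted carbon path, 2.37 Å, is shorter than C4-C7, 2.59 Å. And where C3 meets C7? C3-C7 at the transition state of the substituted carbon at substituted carbon path, 2.46 Å, and C4-C6, 2.44 Å, are about the same.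

Lengths need a companion measure, and charges will be wanted as well: the bond orders are of Wiberg's kind, in the IAO basis and the charges are IAO charges, at B3LYP-D3(BJ)/def2-SVP. How far has each new bond come along its way? C3-C6 and C4-C7 are about equally far along at the transition state of the substituted carbon at unsubstituted carbon path, and C4-C6 and C3-C7 are about equally far along at the transition state of the substituted carbon at substituted carbon path. Where on the path do the saddle points stand? The transition state is early in both paths.

Do the reacting ends carry different charge at these points? Begin with C4: the charge on C4 at the transition state of the substituted carbon at substituted carbon path, -0.25 e, is more positive than that at the transition state of the substituted carbon at unsubstituted carbon path, -0.28 e. At C3 the calculation has 0.06 e on C3 at the transition state of the substituted carbon at substituted carbon path, beside 0.08 e on C3 at the transition state of the substituted carbon at unsubstituted carbon path. The carbons of the double bond need the same question. One saddle point has -0.32 e on C6 at the transition state of the substituted carbon at substituted carbon path and -0.15 e on C7; its rival has -0.30 e on C6 at the transition state of the substituted carbon at unsubstituted carbon path and -0.18 e on C7.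

And the two products? The reaction energy in electronic energy between the separate, relaxed molecules of the two sides at ωB97M-V/def2-TZVP//B3LYP-D3(BJ)/def2-SVP in the gas phase on the substituted carbon at unsubstituted carbon path, -79.9 kcal/mol, is lower than that on the substituted carbon at substituted carbon path, -78.1 kcal/mol.

One check remains: what do the two barriers come to with the method that supplied the geometries? The barrier in electronic energy above the separated molecules at B3LYP-D3(BJ)/def2-SVP in the gas phase on the substituted carbon at substituted carbon path, 0.1 kcal/mol, and that on the substituted carbon at unsubstituted carbon path, 1.0 kcal/mol, are about the same.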